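`C[S:8]C(F)(F)F.N#Cc1ccc([C:5](=[O:1])[O:9][OH:7])cc1`

Student: How does the oxygen get from the peracid onto the sulfur in this step, and what does it cost?

Tutor: Let us begin with the bonds that have to be made and broken. S8-O7 forms and H7-O1 forms, while O7-H7 breaks and O7-O9 breaks. Here is the reaction as drawn, with every reacting heavy atom labelled: `C[S:8]C(F)(F)F.N#Cc1ccc([C:5](=[O:1])[O:9][OH:7])cc1>>C[S@:8](C(F)(F)F)=[O:7].N#Cc1ccc([C:5]([OH:1])=[O:9])cc1`. The step drawn here, read from left to right, is an oxidation of a sulfide or thiophene at sulfur by a peracid.

Now read the drawing slowly, one partner at a time. In `C[S:8]C(F)(F)F` the sulfur S8 holds a methyl group and a trifluoromethyl group and carries no oxygen. In `N#Cc1ccc([C:5](=[O:1])[O:9][OH:7])cc1` the benzene ring bears a cyano group para to C5. C5 holds O1 by a double bond and O9 by a single bond, O9 is joined to O7, and O7 carries H7.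

Now the right-hand side. In `C[S@@:8](=[O:7])C(F)(F)F` the atom O7 sits on S8. In `N#Cc1ccc([C:5](=[O:9])[OH:1])cc1` the atom (the former H7) sits on O1, and C5 still holds both of its oxygens. Notice that those two oxygens swap roles: O9-C5 rises to a double bond and C5-O1 drops to a single bond. H7 therefore ends up on O1, the oxygen that began as the carbonyl oxygen, and O9 is left with C5 alone. Three of the drawn changes meet at a single atom, O7, so keep your eye on that atom.

Two conventions before we follow the path. For everything below, the level is B3LYP-D3(BJ)/def2-SVP in the gas phase and the energies are given in electronic energy, unless something else is named; a barrier is counted from the complex of the two partners. The bond orders are of Wiberg's kind, in the IAO basis.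

Where does the transition state lie? The transition state comes at 50% of the stretch of the path in which the bonds change. Judged by how far the bond changes have come, the transition state is early. Look there at S8, O7 and O9: at 50% of the stretch of the path in which the bonds change the electronic energy at B3LYP-D3(BJ)/def2-SVP in the gas phase is 18.0 kcal/mol above the complex of the two partners, with S8-O7 at 2.06 Å (bond order 0.50), H7-O1 at 1.60 Å (0.16), O7-H7 at 1.02 Å (0.70), O7-O9 at 1.87 Å (0.46).

How high is the barrier? It comes out as a barrier of 18.0 kcal/mol in electronic energy above the complex of the two partners at B3LYP-D3(BJ)/def2-SVP in the gas phase. Beside it stands a barrier of 24.7 kcal/mol in electronic energy above the complex of the two partners at ωB97M-V/def2-TZVP//B3LYP-D3(BJ)/def2-SVP in the gas phase.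

At the transition state, how do the changes around O7 compare? At the transition state, S8-O7 is further along than O7-H7, and at the transition state, O7-O9 is further along than O7-H7.

And do the bonds change together or one after the other? Along the path S8-O7 changes before O7-H7, and along the path O7-O9 changes before O7-H7. For the hydrogen H7, along the path H7-O1 and O7-H7 change together. Along the path the bonds change in one stage.

Look now at H7, which moves from O7 to O1, and at S8 and O9 around it: at 100% of the stretch of the path in which the bonds change the electronic energy at B3LYP-D3(BJ)/def2-SVP in the gas phase is 10.1 kcal/mol below the complex of the two partners, with S8-O7 at 1.63 Å (bond order 1.08), H7-O1 at 1.03 Å (0.65), O7-H7 at 1.53 Å (0.20), O7-O9 at 2.27 Å (0.03). At 100% of that stretch the path is not yet at its end: the energy there lies 26.3 kcal/mol above the minimum at the product end of the path. The calculation gives a -36.4 kcal/mol reaction energy in electronic energy between the minima at the two ends of the path at B3LYP-D3(BJ)/def2-SVP in the gas phase. A basis as small as def2-SVP describes oxidised sulfur poorly. B3LYP-D3(BJ)/def2-SVP puts this step's reaction energy too high: on the same geometries ωB97M-V/def2-TZVP gives -45.3 kcal/mol.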